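What is each labelled atom in its molecule? `C/[CH:11]=[CH:2]\[CH:12]1[O:9][C:3]1(C)N>>C[C:3](N)=[O:9].C[CH:11]1[CH:2]=[CH:12]1` is the first reaction, and you can read its five labelled atoms off the left side. C12, O9 and C3 are the members of one ring, an epoxide. That ring has three members, two carbons and one oxygen. C3 carries a methyl group and an amino group beside its two ring bonds. C12 carries one hydrogen and a chain. The chain starts at C2, which is double-bonded to C11, and C11 ends in a methyl group. C2 and C11 hold one hydrogen each, and the double bond between them is drawn cis.

Which bonds go? C3-C12 breaks and C12-O9 breaks. C12 is cut off from both of its ring partners, while C3 and O9 remain joined. C3-O9 rises to a double bond, and you have a carbonyl group with the methyl and the amino group still on C3: that is acetamide, `C[C:3](N)=[O:9]`. What happens to the carbon fragment? C12-C11 forms. C2-C11 drops to a single bond, and C12-C2 rises to a double bond. C11, C2 and C12 now make a ring of their own, `C[CH:11]1[CH:2]=[CH:12]1`, with the methyl group on C11. It is a cyclopropene, a ring of three carbons with one double bond in it.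

`CO[c:1]1[nH]c[n:5][cH:10]1>>C[O+]=[C-:1]NC=[N+:5]=[CH-:10]` is the second reaction. Its labelled atoms are three: C1, N5 and C10. All three sit in one ring, an imidazole. This ring has five members, three carbons and two nitrogens. C1 bears a methoxy group and is bonded in the ring to C10 and to the nitrogen that holds a hydrogen. C10 holds one hydrogen and lies between C1 and N5. N5 is the ring nitrogen with no hydrogen on it, and an unlabelled carbon links it to the other nitrogen.

What changes here? C1-C10 breaks, and that is the one bond cut. Nothing new is joined. The ring opens to a chain, `C[O+]=[C-:1]NC=[N+:5]=[CH-:10]`. C10 is one end of that chain, and the methyl group of the former methoxy group is the other. C10 is drawn with a negative charge and N5 with a positive one, and N5 has a double bond to each of its two carbon neighbours. C1 is drawn with a negative charge too, and the oxygen next to it, now double-bonded to C1, with a positive one.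

Where are the two alike, going by the drawings? Each starts from one neutral molecule. Each molecule has a ring with atoms other than carbon in it, each holds oxygen and nitrogen, and in each the ring is opened. Where do they part? The rings have three and five members. Two bonds break on one side, one bond on the other. One reaction builds a new bond and with it a new ring, and ends in two neutral molecules drawn with no formal charges. The other builds no bond and ends in an open chain drawn with four formal charges. Now count molecules and look for hydrogen: the first reaction turns one molecule into two, the second reaction one into one; in neither is a hydrogen among the atoms whose bonds form or break.

How high is each barrier, and what does each kind of energy make of it? All barriers here stand at ωB97M-V/def2-TZVP on geometries from B3LYP-D3(BJ)/def2-SVP in the gas phase; each barrier is counted from the minimum at the reactant end of the path. Temperature 298.15 K; zero-point and thermal terms from the frequencies at B3LYP-D3(BJ)/def2-SVP. The barrier of the first reaction, kind by kind, in kcal/mol: 90.3 (electronic energy), 87.7 (with zero-point energy), 87.6 (enthalpy), 88.6 (free energy, harmonic, 1 atm), 88.2 (free energy, low modes after Grimme, 1 M). The second reaction's barrier in kcal/mol: electronic energy 92.0; with zero-point energy 88.1; enthalpy 88.7; free energy (harmonic, 1 atm) 86.6; free energy (low modes after Grimme, 1 M) 87.2.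

What does zero-point energy do to each barrier? In the calculation, adding zero-point energy moves the second reaction's barrier by -3.9 kcal/mol and the first reaction's by -2.6 kcal/mol: the second reaction's step is the lower by 1.3 kcal/mol. And the step from enthalpy onward? There, going from enthalpy to free energy (harmonic, 1 atm) moves the first reaction's barrier by +1.0 kcal/mol and the second reaction's by -2.1 kcal/mol: the first reaction's step is the higher by 3.1 kcal/mol.

How does each zero-point step stand among computed reactions of its own sort? The first reaction's zero-point step, -2.6 kcal/mol, lies between the first and the last tenth of the 1,588 computed reactions in which one molecule ends as more: median -4.2 kcal/mol, first and last tenth -6.1 kcal/mol and -2.3 kcal/mol. Next to it, -3.9 kcal/mol is the second reaction's zero-point step; the 5,363 computed reactions in which one molecule stays one have a median of -2.2 kcal/mol, with the first tenth at -3.9 kcal/mol and the last at -0.9 kcal/mol: it lies between the two tenths.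

Next comes the standard state. A move of the standard state from 1 atm to 1 M changes neither free-energy barrier: one species goes in and one saddle point comes out in each reaction. Which barrier stands above the other at the two ends of the series? The computed values say that the second reaction's barrier is the higher by 1.7 kcal/mol in electronic energy and the lower by 1.0 kcal/mol in free energy (low modes after Grimme, 1 M): the two have changed places. Do other pairs of this kind behave alike? Here, the zero-point step is not the lower for the reaction whose molecule ends as more: against the run of pairs of this kind, of which 66 in 100 show it.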